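We look at what sits on the reacting atoms in `FC(F)(F)O/[CH:4]=[CH:9]/[O:8][CH2:1][C:3]#[CH:7]>>FC(F)(F)O[C@H:4]([CH:7]=[C:3]=[CH2:1])[CH:9]=[O:8]`. On the left, C4 carries the trifluoromethoxy group and is double-bonded to C9, and C9 carries O8. O8 is bonded to the methylene carbon C1, and C1 is bonded to C3, the inner carbon of a terminal alkyne whose end is C7. On the right, C4 bears the same group and the aldehyde carbon C9, and C1, C3 and C7 make up the allene. Reading across the arrow, C4-C7 forms and O8-C1 breaks. C9-O8 rises to a double bond, C4-C9 drops to a single bond, C1-C3 rises to a double bond and C3-C7 drops from a triple to a double bond. The reacting atoms form a ring of six atoms at the transition state.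

The step drawn here, read from left to right, is a propargyl Claisen-type [3,3]-sigmatropic rearrangement to an allene.

The forecaster reasoned that the strong new carbonyl group should make the step release energy, and it expected the allene to hold that release back. The forecaster mistakenly expected the lone pairs of the oxygen on C4 to donate into the developing carbonyl, but C4 becomes saturated and so cuts them off from that carbonyl. On the forecaster's premise, the donation should lower the barrier slightly against the parent without the group, and it should make the reaction slightly more exothermic.

Now we need energies, and at the board we agree that the level is ωB97M-V/def2-TZVP//B3LYP-D3(BJ)/def2-SVP in the gas phase and the energies are given in electronic energy, unless something else is named; a barrier is counted from the reactant at its lowest located minimum. How high is the saddle point? The calculation finds a 31.4 kcal/mol barrier in electronic energy above the reactant at its lowest located minimum at ωB97M-V/def2-TZVP//B3LYP-D3(BJ)/def2-SVP in the gas phase. On the height of that saddle point, the blind forecast of 27.0 kcal/mol for the barrier in electronic energy above the reactant at its lowest located minimum at ωB97M-V/def2-TZVP//B3LYP-D3(BJ)/def2-SVP in the gas phase lies 4.4 kcal/mol under the calculated value.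

Now we walk through the kinds of energy. The zero-point correction brings us to a 29.5 kcal/mol barrier in electronic energy with zero-point energy above the reactant at its lowest located minimum at ωB97M-V/def2-TZVP//B3LYP-D3(BJ)/def2-SVP in the gas phase. Next on the board comes a 29.2 kcal/mol barrier in enthalpy above the reactant at its lowest located minimum at ωB97M-V/def2-TZVP//B3LYP-D3(BJ)/def2-SVP in the gas phase.

The free energy of activation is the difference in free energy between the saddle point and the reactant, the quantity that enters the rate in transition-state theory. For this step we write down a 30.8 kcal/mol barrier in free energy (harmonic, 1 atm) above the reactant at its lowest located minimum at ωB97M-V/def2-TZVP//B3LYP-D3(BJ)/def2-SVP in the gas phase. Going from electronic energy to free energy (harmonic, 1 atm) at B3LYP-D3(BJ)/def2-SVP in the gas phase moves the barrier, counted from the reactant at its lowest located minimum, by 0.6 kcal/mol, which counts as about the same. The treatment of the low modes gives us a 30.3 kcal/mol barrier in free energy (low modes after Grimme, 1 atm) above the reactant at its lowest located minimum at ωB97M-V/def2-TZVP//B3LYP-D3(BJ)/def2-SVP in the gas phase. Turning to the other standard state, we have a 30.8 kcal/mol barrier in free energy (harmonic, 1 M) above the reactant at its lowest located minimum at ωB97M-V/def2-TZVP//B3LYP-D3(BJ)/def2-SVP in the gas phase and a 30.3 kcal/mol barrier in free energy (low modes after Grimme, 1 M) above the reactant at its lowest located minimum at ωB97M-V/def2-TZVP//B3LYP-D3(BJ)/def2-SVP in the gas phase.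

From where do we count? The path has a starting point of its own, which carries a 29.2 kcal/mol barrier in electronic energy above the minimum at the reactant end of the path at ωB97M-V/def2-TZVP//B3LYP-D3(BJ)/def2-SVP in the gas phase.

Where does the step lead? The path ends with a -24.0 kcal/mol reaction energy in electronic energy between the minima at the two ends of the path at ωB97M-V/def2-TZVP//B3LYP-D3(BJ)/def2-SVP in the gas phase. The two sides as molecules show a -24.0 kcal/mol reaction energy in electronic energy between the separate, relaxed molecules of the two sides at ωB97M-V/def2-TZVP//B3LYP-D3(BJ)/def2-SVP in the gas phase. The geometry method itself gives a -25.7 kcal/mol reaction energy in electronic energy between the minima at the two ends of the path at B3LYP-D3(BJ)/def2-SVP in the gas phase. The blind forecast of -18.0 kcal/mol for the reaction energy in electronic energy between the separate, relaxed molecules of the two sides at ωB97M-V/def2-TZVP//B3LYP-D3(BJ)/def2-SVP in the gas phase lies 6.0 kcal/mol over the calculated value.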